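Of the two reactants, `C/[N+:5]([O-:1])=[CH:4]/c1ccc(Cl)cc1` has C4 carrying one hydrogen and a chlorophenyl ring, with a double bond to N5. N5 bears a methyl group and a formal positive charge, and its neighbour O1 bears a formal negative charge. The partner `Br[C:8]#[CH:7]` has the triple bond C8-C7, with a bromine on C8 and a hydrogen on C7. The whole change is drawn as `C/[N+:5]([O-:1])=[CH:4]/c1ccc(Cl)cc1.Br[C:8]#[CH:7]>>C[N:5]1[O:1][CH:7]=[C:8](Br)[C@H:4]1c1ccc(Cl)cc1`. C4-C8 forms and O1-C7 forms, so a ring of five atoms closes: O1, N5, C4, C8 and C7. In the product C4-N5 drops to a single bond and C8-C7 is drawn double, with the bromine still on C8 and the chlorophenyl ring still on C4.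

The step drawn here, read from left to right, is a 1,3-dipolar cycloaddition of a nitrone to an alkyne.

The forecaster reasoned that the rigid, weakly polarizable pi system of the alkyne would make the addition slow. The forecaster thought that conjugation with the chlorophenyl ring would lower the energy of the nitrone and raise the barrier slightly. Bending the linear alkyne and pyramidalizing C4 should add a further cost. The methyl group on N5 would add little. The forecaster reasoned that turning the alkyne pi bond and the carbon-nitrogen pi bond into two sigma bonds would release energy. It expected the lost conjugation of the aryl ring, the new five-membered ring and the weak nitrogen-oxygen single bond to temper that release.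

With the structures read, the height of the saddle point comes into question. Unless something else is named, an energy here is an electronic energy at ωB97M-V/def2-TZVP on geometries from B3LYP-D3(BJ)/def2-SVP in the gas phase and a barrier is counted from the separated molecules. For this step the calculation arrives at a barrier that comes to 14.2 kcal/mol above the separated molecules, in electronic energy at ωB97M-V/def2-TZVP//B3LYP-D3(BJ)/def2-SVP in the gas phase. The blind forecast of 18.0 kcal/mol for the barrier in electronic energy above the separated molecules at ωB97M-V/def2-TZVP//B3LYP-D3(BJ)/def2-SVP in the gas phase turned out 3.8 kcal/mol too high.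

Side by side, on the geometries optimised at B3LYP-D3(BJ)/def2-SVP, the saddle point's and those of the minima on both sides, the barrier in electronic energy above the separated molecules in the gas phase comes to 9.7 kcal/mol at B3LYP-D3(BJ)/def2-SVP, 17.3 kcal/mol at B3LYP/6-31G(d), 8.4 kcal/mol at B3LYP-D3(BJ)/6-31G(d) and 14.2 kcal/mol at ωB97M-V/def2-TZVP. Two shifts belong beside these figures. In electronic energy in the gas phase, the change from B3LYP-D3(BJ)/def2-SVP to B3LYP/6-31G(d)//B3LYP-D3(BJ)/def2-SVP raises the barrier, counted from the separated molecules, by 7.6 kcal/mol. Next, in electronic energy in the gas phase, the change from B3LYP-D3(BJ)/def2-SVP to B3LYP-D3(BJ)/6-31G(d)//B3LYP-D3(BJ)/def2-SVP lowers the barrier, counted from the separated molecules, by 1.3 kcal/mol.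

Solvent comes last, through two continuum treatments of each of two solvents. Going from the gas phase to a conductor-like polarizable continuum model of acetonitrile at B3LYP-D3(BJ)/def2-SVP, in electronic energy, raises the barrier, counted from the separated molecules, by 3.1 kcal/mol, while going from the gas phase to the SMD (solvation model based on density) continuum model of acetonitrile at B3LYP-D3(BJ)/def2-SVP, in electronic energy, raises the barrier, counted from the separated molecules, by 2.0 kcal/mol. Going from the gas phase to a conductor-like polarizable continuum model of toluene at B3LYP-D3(BJ)/def2-SVP, in electronic energy, raises the barrier, counted from the separated molecules, by 1.7 kcal/mol, while going from the gas phase to the SMD (solvation model based on density) continuum model of toluene at B3LYP-D3(BJ)/def2-SVP, in electronic energy, raises the barrier, counted from the separated molecules, by 1.3 kcal/mol.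

What remains is where the step leads. The path has a reaction energy of -45.3 kcal/mol between the minima at the two ends of the path, in electronic energy at ωB97M-V/def2-TZVP//B3LYP-D3(BJ)/def2-SVP in the gas phase. It also has a reaction energy of -40.6 kcal/mol between the minima at the two ends of the path, in electronic energy at B3LYP-D3(BJ)/def2-SVP in the gas phase. The two sides show a reaction energy of -50.8 kcal/mol between the separate, relaxed molecules of the two sides, in electronic energy at ωB97M-V/def2-TZVP//B3LYP-D3(BJ)/def2-SVP in the gas phase. The blind forecast of -35.0 kcal/mol for the reaction energy in electronic energy between the separate, relaxed molecules of the two sides at ωB97M-V/def2-TZVP//B3LYP-D3(BJ)/def2-SVP in the gas phase turned out 15.8 kcal/mol too high.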